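`CC(C)(C)[CH:3]=[N+:6]=[N-:8].C[C:4]#[C:7]c1ncco1`

The ring of five atoms in which the bonds change here, C3, N6, N8, C4 and C7, belongs to the reaction `CC(C)(C)[CH:3]=[N+:6]=[N-:8].C[C:4]#[C:7]c1ncco1>>CC(C)(C)[C@H:3]1[N:6]=[N:8][C:4](C)=[C:7]1c1ncco1`. In `CC(C)(C)[CH:3]=[N+:6]=[N-:8]` the carbon C3 carries a hydrogen and a tert-butyl group and is doubly bonded to N6, which bears the formal positive charge; the terminal N8 bears the formal negative charge. In `C[C:4]#[C:7]c1ncco1` the triple bond C7-C4 has a methyl group on C4 and, on C7, an oxazole ring joined through its carbon between oxygen and nitrogen.

The step drawn here, read from left to right, is a 1,3-dipolar cycloaddition of a diazo compound to an alkyne.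

Two bonds form, C3-C7 and N8-C4, so the three atoms of the diazo unit and the two alkyne carbons end up in one ring. In `C[C:4]1=[C:7](c2ncco2)[C@@H:3](C(C)(C)C)[N:6]=[N:8]1` C3 keeps its hydrogen and its tert-butyl group and is singly bonded to N6 and C7. N6 and N8 are drawn doubly bonded, and C7-C4 is drawn as a double bond, with the methyl group still on C4 and the oxazole ring still on C7. The product as drawn carries no formal charges. The drawing leaves open where on the path the transition state lies and how high it stands.

What follows is electronic energy at B3LYP-D3(BJ)/def2-SVP in the gas phase, with each barrier counted from the complex of the two partners, wherever nothing else is named. By bond order is meant the Wiberg bond order in the IAO basis, by charge the IAO charge.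

The atoms to watch along the path are the two pairs that the new bonds join, C3 with C7 and N8 with C4. In the calculation, the point at 2% of the stretch of the path in which the bonds change has an electronic energy at B3LYP-D3(BJ)/def2-SVP in the gas phase of 10.2 kcal/mol above the complex of the two partners, with 2.67 Å for C3-C7 (bond order 0.06), 2.63 Å for N8-C4 (0.06).

Where does the transition state lie? The transition state is reached at 34% of the stretch of the path in which the bonds change. What separates C3 from C7 and N8 from C4 at that place? The point at 34% of the stretch of the path in which the bonds change has an electronic energy at B3LYP-D3(BJ)/def2-SVP in the gas phase of 17.0 kcal/mol above the complex of the two partners, with 2.30 Å for C3-C7 (bond order 0.28), 2.27 Å for N8-C4 (0.26). How high is the climb to it? The calculation finds a barrier that comes to 17.0 kcal/mol above the complex of the two partners, in electronic energy at B3LYP-D3(BJ)/def2-SVP in the gas phase. Beside it stands a barrier that comes to 17.6 kcal/mol above the complex of the two partners, in electronic energy at ωB97M-V/def2-TZVP//B3LYP-D3(BJ)/def2-SVP in the gas phase. How far have the forming bonds C3-C7 and N8-C4 come at the transition state? At the transition state the two forming bonds stand, on average, at 26% of their change in bond order; under 40% counts as early and over 60% as late, so it is early; the per cent of the stretch measures something else, the place on the way. Along the path the bonds change in one stage.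

The same pairs of atoms, C3 with C7 and N8 with C4, are the ones to look at once more. Here, the point at 96% of the stretch of the path in which the bonds change has an electronic energy at B3LYP-D3(BJ)/def2-SVP in the gas phase of 33.3 kcal/mol below the complex of the two partners, with 1.61 Å for C3-C7 (bond order 0.95), 1.53 Å for N8-C4 (1.00). From the point at 96% of that stretch the energy has 18.0 kcal/mol yet to fall to the minimum at the product end of the path. The calculation gives a reaction energy that comes to -51.3 kcal/mol between the minima at the two ends of the path, in electronic energy at B3LYP-D3(BJ)/def2-SVP in the gas phase.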